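Let's begin with what the two paths share. You start from one pair of molecules, the azide `Fc1cccc([N:2]=[N+:5]=[N-:3])c1` and the alkene `N#C[C:8](C#N)=[CH2:6]`, and each path joins them through two new bonds. Look at the ends of each molecule. The azide offers N2, which carries the fluorinated aryl ring, and the terminal nitrogen N3, with N5 between them. The alkene offers the methylene carbon C6 and C8, which carries both cyano groups. Whichever way they meet, the product holds a five-membered ring of N2, N5, N3, C6 and C8, and C6-C8 and N2-N5 each drop to a single bond.

So where do the paths part? They part on which end meets which. On the substituted carbon at terminal nitrogen path, drawn as `Fc1cccc([N:2]=[N+:5]=[N-:3])c1.N#C[C:8](C#N)=[CH2:6]>>N#C[C:8]1(C#N)[N:3]=[N:5][N:2](c2cccc(F)c2)[CH2:6]1`, N2-C6 forms and N3-C8 forms. C8 ends up bonded to the terminal nitrogen, and the ring runs from N2 through N5 and N3 to C8, then C6. On the substituted carbon at substituted nitrogen path, drawn as `Fc1cccc([N:2]=[N+:5]=[N-:3])c1.N#C[C:8](C#N)=[CH2:6]>>N#C[C:8]1(C#N)[N:2](c2cccc(F)c2)[N:5]=[N:3][CH2:6]1`, N2-C8 forms and N3-C6 forms. Here C8 is bonded to N2, the nitrogen with the aryl ring, and N3 goes to the methylene carbon. The two products are isomers.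

That leaves you with three questions. How far have the new bonds come at each transition state? How high does each barrier stand? And in what do the two transition states differ?

Before you answer the first, fix your terms: by bond order is meant the Wiberg bond order in the IAO basis, by charge the IAO charge, at B3LYP-D3(BJ)/def2-SVP. Take the substituted carbon at terminal nitrogen path. What do you find at its transition state? On average the two forming bonds stand at 37% of their change in bond order at the transition state of the substituted carbon at terminal nitrogen path. Now the substituted carbon at substituted nitrogen path, where the reacting atoms form a ring of five atoms at the transition state. On average the two forming bonds stand at 38% of their change in bond order at the transition state of the substituted carbon at substituted nitrogen path. Can you tell its two new bonds apart? Yes: at the transition state of the substituted carbon at substituted nitrogen path, N2-C8 is less advanced than N3-C6. Where do these saddle points stand along the way? In the calculation, the transition state is early in both paths.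

How high, then? Time for energies: what follows is electronic energy at ωB97M-V/def2-TZVP on geometries from B3LYP-D3(BJ)/def2-SVP in the gas phase, with each barrier counted from the separated molecules, wherever nothing else is named. Going from the substituted carbon at terminal nitrogen path to the substituted carbon at substituted nitrogen path raises the barrier in electronic energy above the separated molecules at ωB97M-V/def2-TZVP//B3LYP-D3(BJ)/def2-SVP in the gas phase by 2.4 kcal/mol, from 15.9 kcal/mol to 18.3 kcal/mol. Which path does the calculation favour? The substituted carbon at terminal nitrogen path is favoured over the substituted carbon at substituted nitrogen path, of the paths computed.

You can set a second pair of barriers beside those two. The barrier in electronic energy above the separated molecules at B3LYP-D3(BJ)/def2-SVP in the gas phase on the substituted carbon at terminal nitrogen path, 11.0 kcal/mol, and that on the substituted carbon at substituted nitrogen path, 11.2 kcal/mol, are about the same. And the products? The reaction energy in electronic energy between the separate, relaxed molecules of the two sides at ωB97M-V/def2-TZVP//B3LYP-D3(BJ)/def2-SVP in the gas phase on the substituted carbon at terminal nitrogen path, -20.4 kcal/mol, and that on the substituted carbon at substituted nitrogen path, -20.2 kcal/mol, are about the same.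

That brings you to the third question, the transition states themselves. How evenly do the two new bonds advance on each path? The synchronicity at the transition state of the substituted carbon at substituted nitrogen path, 0.63, is smaller than that at the transition state of the substituted carbon at terminal nitrogen path, 0.71. Now turn to N3, the terminal nitrogen, which ends up bonded to a different carbon on each path. The charge on N3 at the transition state of the substituted carbon at substituted nitrogen path, -0.13 e, is more negative than that at the transition state of the substituted carbon at terminal nitrogen path, -0.08 e. Does the charge on N3 at the transition state go along with the barrier?

In this pair the lower barrier in electronic energy above the separated molecules at ωB97M-V/def2-TZVP//B3LYP-D3(BJ)/def2-SVP in the gas phase goes with the less negative charge on N3 at the transition state.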